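Notes on this one. Bonds to account for in `C1CC1[C:5]([CH:7]=[CH2:9])=[O:1].C1C[CH:3]=[CH:8]1>>C1CC1[C:5]1=[CH:7][CH2:9][C@H:8]2CC[C@H:3]2[O:1]1`: C9-C8 and O1-C3 are the two that form, nothing breaks outright, and the other four bonds on the list change their order.

As drawn, from left to right, this step is a hetero-Diels-Alder reaction of a heterodiene with an alkene.

The left-hand molecule is a ketone. Its carbonyl carbon C5 carries O1, a cyclopropyl group and the vinyl carbon C7. C7 bears one hydrogen and is double-bonded to the terminal methylene C9. The heterodiene therefore runs O1, C5, C7, C9, with the cyclopropyl group as its one substituent, on C5; the three-membered ring itself stays intact in the product. The alkene is cyclobutene. C3 and C8 are the double-bonded pair of the four-membered ring, each with one hydrogen and each joined to a ring methylene, and those two methylenes are bonded to each other. As drawn, the two alkene carbons carry the same groups.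

C5-O1 drops to a single bond, C9-C7 drops to a single bond, and C8-C3 drops to a single bond, while C7-C5 rises to a double bond. At the saddle point the reacting atoms form a ring of six atoms, and the transition state is endo.

New in the product is a six-membered ring of O1, C5, C7, C9, C8 and C3, fused to the four-membered ring along C8-C3. C3 now bears the ring oxygen, C8 bears the ring methylene C9, and both are drawn as stereocentres, while C5 holds the ring oxygen and the cyclopropyl group on its double bond.

The geometries come from B3LYP-D3(BJ)/def2-SVP; the barriers, electronic energies in the gas phase, count from the separated molecules. This step's barrier is 22.1 kcal/mol at B3LYP/def2-SVP and 13.7 kcal/mol at B3LYP-D3(BJ)/def2-SVP: it moves by -8.4 kcal/mol. Its class, 153 steps computed alike, has a median of -7.4 kcal/mol for that change, with eight of ten from -8.5 kcal/mol to -6.5 kcal/mol: this step lies inside that span. What to allow for on a next step of this class computed alike: 1.1 kcal/mol around the barrier at B3LYP/def2-SVP with the class's median added, as in eight of ten or more of these steps. Held against this step: the sum, 14.7 kcal/mol, lies 1.0 kcal/mol from the barrier at B3LYP-D3(BJ)/def2-SVP, 13.7 kcal/mol: inside the allowance.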